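Let us start with what is on the board: `COC/[CH:7]=[CH:1]\[CH2:3][O:5][CH:9]=[CH2:8]`. We read along the chain. C7 carries a methoxymethyl group, and C7 is double-bonded to C1 with the cis geometry. C1 is joined to the methylene C3, C3 is bonded to the oxygen O5, and O5 is bonded to C9 of a vinyl group whose other end is the bare methylene C8. C9 carries only hydrogen, and C3 carries no group of its own. The one substituent on the reacting atoms sits on C7.

Now we draw the change: `COC/[CH:7]=[CH:1]\[CH2:3][O:5][CH:9]=[CH2:8]>>COC[C@H:7]([CH2:8][CH:9]=[O:5])[CH:1]=[CH2:3]`. C8-C7 forms and O5-C3 breaks. C9-O5 rises to a double bond and C3-C1 rises to a double bond, while C8-C9 and C1-C7 each drop to a single bond. The atoms C7, C1, C3, O5, C9 and C8 make up the ring of six atoms at the transition state. C7 becomes a stereocentre in the product, `C=C[C@@H](CC=O)COC`.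

So where is the fork? We have identical bonds on both paths and an identical product. The paths go by the shape of that ring: chair on one, boat on the other.

What can we say from the drawing alone? The forecaster reasoned that the cis group on C7 would be forced into a pseudoaxial orientation in the chair. It reasoned that this orientation would carry a penalty from the developing ring and the hydrogen on C9. The forecaster judged that the boat would suffer from eclipsing of the forming and breaking partial bonds and from a flagpole contact between hydrogens on C1 and C9. The forecaster thought that the chair would keep the six atoms staggered. The forecaster reasoned that these built-in factors would outweigh the single substituent. The forecaster expected that the chair path would have the lower barrier, and that the cis group would reduce the gap between the two paths.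

Energies are given in electronic energy at ωB97M-V/def2-TZVP//B3LYP-D3(BJ)/def2-SVP in the gas phase, unless something else is named, and a barrier is counted from the reactant at its lowest located minimum. On the order of the two paths, the blind forecast that the chair path would have the lower barrier holds: the barrier in electronic energy above the reactant at its lowest located minimum at ωB97M-V/def2-TZVP//B3LYP-D3(BJ)/def2-SVP in the gas phase on the chair path, 32.9 kcal/mol, is lower than that on the boat path, 38.6 kcal/mol. The blind forecast of 3.0 kcal/mol for the gap by which the chair path would lie below the other, both barriers taken in electronic energy above the reactant at its lowest located minimum at ωB97M-V/def2-TZVP//B3LYP-D3(BJ)/def2-SVP in the gas phase, came out 2.7 kcal/mol too small.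

We write the gap beside the two rings: the barrier in electronic energy above the reactant at its lowest located minimum at ωB97M-V/def2-TZVP//B3LYP-D3(BJ)/def2-SVP in the gas phase of the chair path lies 5.7 kcal/mol below that of the boat path, and the chair path is favoured over the boat path, of the paths computed. On the product side, the reaction energy in electronic energy between the separate, relaxed molecules of the two sides at ωB97M-V/def2-TZVP//B3LYP-D3(BJ)/def2-SVP in the gas phase on the boat path, -18.6 kcal/mol, and that on the chair path, -18.6 kcal/mol, are about the same.

Now we look at the saddle points themselves. The transition state is central in both paths. We need one convention for the bonds and atoms: charges are IAO charges and bond orders are Wiberg bond orders in the IAO basis, at B3LYP-D3(BJ)/def2-SVP. The two paths are about the same in the share of its change in bond order that C8-C7 has made, the charge on O5, the charge on C3 and the charge on C7, all at the transition state.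

What differs, then? For the breaking bond, the share of its change in bond order that O5-C3 has made at the boat transition state, 58%, is larger than that at the chair transition state, 52%. We take each path's pair of bonds in turn: at the boat transition state, C8-C7 is less advanced than O5-C3, and at the chair transition state, O5-C3 is further along than C8-C7. One atom differs as well, the methylene end of the vinyl group: the charge on C8 at the chair transition state, -0.31 e, is more positive than that at the boat transition state, -0.34 e.

Last on the board, the barrier in electronic energy above the reactant at its lowest located minimum at B3LYP-D3(BJ)/def2-SVP in the gas phase on the chair path, 28.2 kcal/mol, is lower than that on the boat path, 33.0 kcal/mol.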